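Look at the molecule as it is drawn before you think about any energy. The reactant is `C[C@H]1C[C@H]1C#N`, with labels `C[C@H]1C[C@H:6]1[C:8]#[N:1]`. You see a three-membered carbon ring. One ring carbon carries a methyl group, and the neighbouring ring carbon, C6, carries a hydrogen and the cyano group. The cyano carbon is C8, and it is triply bonded to the nitrogen N1. Now look at the product, `C[C@H]1C[C@H:6]1[N+:1]#[C-:8]`. The ring and the methyl group are still there, but C6 is now attached to N1, the nitrogen carries a formal positive charge, and C8 sits at the end with a formal negative charge.

What has to happen? The bond C6-C8 breaks and the bond C6-N1 forms. The three reacting atoms make up a ring of three atoms at the transition state.

What would you guess from the drawing alone? A forecaster who saw only the structures expected C6 to swing around the small cyano unit in a single passage with no intermediate. The forecaster reasoned that C6-C8 would have to stretch before C6 could bond to N1, so the breaking should come before the forming. It reasoned that the product should lie above the reactant in energy, and it therefore expected a late transition state. The forecaster argued, mistakenly, that the three-membered ring should stabilise positive charge building up on C6 (such a ring stabilises positive charge on an attached carbon but destabilises it on one of its own), and it expected this to bring the barrier down.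

Now walk along the path with me. Two conventions are needed for that. On the bonding, the charges are IAO charges and the bond orders are of Wiberg's kind, in the IAO basis. On the energies, barriers are counted from the minimum at the reactant end of the path; unless something else is named they are given in electronic energy, in the gas phase, at B3LYP-D3(BJ)/def2-SVP.

Where do the three atoms stand at the start of the stretch? Keep your eye on the distance from C6 to N1 and on the old bond to C8: 1% into the stretch of the path in which the bonds change, the electronic energy at B3LYP-D3(BJ)/def2-SVP in the gas phase stands at 41.8 kcal/mol above the minimum at the reactant end of the path; C6-N1 is 2.24 Å long (bond order 0.05), C6-C8 is 1.52 Å long (0.98).

Next, go to the other end and look at the same two contacts again, now with the nitrogen as the partner of C6: 98% into that stretch the energy stands at 42.0 kcal/mol; C6-N1 is 1.46 Å long (bond order 0.93), C6-C8 is 2.27 Å long (0.06).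

Between these two points lies the top. How high is it? The calculation gives a 65.2 kcal/mol barrier in electronic energy above the minimum at the reactant end of the path at B3LYP-D3(BJ)/def2-SVP in the gas phase. On the same geometries the calculation also gives a 60.8 kcal/mol barrier in electronic energy above the minimum at the reactant end of the path at ωB97M-V/def2-TZVP//B3LYP-D3(BJ)/def2-SVP in the gas phase. On the height, then, the blind forecast of 40.0 kcal/mol for the barrier in electronic energy above the minimum at the reactant end of the path at B3LYP-D3(BJ)/def2-SVP in the gas phase came out 25.2 kcal/mol too low.

Where on the path does the top sit? In the calculation, the transition state lies at 38% of the stretch of the path in which the bonds change. On its position, the blind forecast that the transition state would be late does not hold: judged by how far the bond changes have come, the transition state is central.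

How do the two bonds share the stretch? For the new bond, C6-N1 is half changed at 45% of the stretch of the path in which the bonds change. For the old one, C6-C8 is half changed at 45% of that stretch. On the sequence, the blind forecast that C6-C8 would change before C6-N1 along the path stays open: the calculation does not settle it.

And how many stages does the passage have? On the form of the path, the forecast that the path would run in one stage holds: along the path the bonds change in one stage.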